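The question is how high the barrier of the step `C[C:7]1=[C:8](c2ccc(Cl)cc2)[CH2:5]C[CH2:6]1>>C[C:7]1=[CH:6]C[CH:5]=[C:8]1c1ccc(Cl)cc1.[H][H]` stands and what that number means. C7 carries a methyl group and C8 a chlorophenyl group, and the ring double bond joins these two carbons. C5 stands next to C8 and bears H5; C6 stands next to C7 and bears H6; a methylene links C5 to C6. As drawn, from left to right, this step is a loss of dihydrogen from a five-membered ring (a 1,4-elimination across the ring). H5-H6 forms, while H5-C5 and C6-H6 break. C5-C8 rises to a double bond, C7-C6 rises to a double bond, and C8-C7 drops to a single bond.

The forecaster pictured a compact cyclic transition state holding H5 and H6. The forecaster reasoned that H5-C5 and C6-H6 would have to be well along toward breaking before H5-H6 took shape. That demand should make the barrier high. The forecaster judged that the methyl and chlorophenyl groups would alter this only slightly. It expected delocalization into the aryl ring to pull the barrier down a little. The forecaster reasoned that breaking H5-C5 and C6-H6 would be uphill even with H5-H6 and one extra pi bond gained. It expected conjugation of the diene with the aryl ring to recover only a little of that cost.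

For the numbers that now come, unless the sentence names something else, read every energy as electronic energy at ωB97M-V/def2-TZVP on geometries from B3LYP-D3(BJ)/def2-SVP in the gas phase and every barrier as measured from the reactant at its lowest located minimum. The calculation gives a barrier of 64.6 kcal/mol at ωB97M-V/def2-TZVP//B3LYP-D3(BJ)/def2-SVP in the gas phase, in electronic energy, above the reactant at its lowest located minimum. The blind forecast of 63.0 kcal/mol for the barrier in electronic energy above the reactant at its lowest located minimum at ωB97M-V/def2-TZVP//B3LYP-D3(BJ)/def2-SVP in the gas phase came out 1.6 kcal/mol too low, which counts as a hit.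

The answer depends on the kind of energy. Next in line stands a barrier of 59.5 kcal/mol at ωB97M-V/def2-TZVP//B3LYP-D3(BJ)/def2-SVP in the gas phase, in electronic energy with zero-point energy, above the reactant at its lowest located minimum. Then comes a barrier of 59.2 kcal/mol at ωB97M-V/def2-TZVP//B3LYP-D3(BJ)/def2-SVP in the gas phase, in enthalpy, above the reactant at its lowest located minimum. The following entry is a barrier of 59.8 kcal/mol at ωB97M-V/def2-TZVP//B3LYP-D3(BJ)/def2-SVP in the gas phase, in free energy (harmonic, 1 atm), above the reactant at its lowest located minimum, and the change of standard state gives a barrier of 59.8 kcal/mol at ωB97M-V/def2-TZVP//B3LYP-D3(BJ)/def2-SVP in the gas phase, in free energy (harmonic, 1 M), above the reactant at its lowest located minimum. The treatment of low modes after Grimme places each vibration's entropy between that of a harmonic oscillator and that of a free rotor, closer to the rotor the softer the vibration, and keeps zero-point energy and enthalpy harmonic. That treatment leads to a barrier of 59.8 kcal/mol at ωB97M-V/def2-TZVP//B3LYP-D3(BJ)/def2-SVP in the gas phase, in free energy (low modes after Grimme, 1 atm), above the reactant at its lowest located minimum and to a barrier of 59.8 kcal/mol at ωB97M-V/def2-TZVP//B3LYP-D3(BJ)/def2-SVP in the gas phase, in free energy (low modes after Grimme, 1 M), above the reactant at its lowest located minimum.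

The answer also depends on the starting point of the count. The minimum at the reactant end of the path is a starting point of its own, and from it the calculation counts a barrier of 64.7 kcal/mol at ωB97M-V/def2-TZVP//B3LYP-D3(BJ)/def2-SVP in the gas phase, in electronic energy, above the minimum at the reactant end of the path.

Now the destination of the step. The path ends at a 31.9 kcal/mol reaction energy at ωB97M-V/def2-TZVP//B3LYP-D3(BJ)/def2-SVP in the gas phase, in electronic energy, between the minima at the two ends of the path. The geometry method alone yields a 32.1 kcal/mol reaction energy at B3LYP-D3(BJ)/def2-SVP in the gas phase, in electronic energy, between the minima at the two ends of the path. The calculation also has a 33.2 kcal/mol reaction energy at ωB97M-V/def2-TZVP//B3LYP-D3(BJ)/def2-SVP in the gas phase, in electronic energy, between the separate, relaxed molecules of the two sides. The blind forecast of 26.0 kcal/mol for the reaction energy in electronic energy between the separate, relaxed molecules of the two sides at ωB97M-V/def2-TZVP//B3LYP-D3(BJ)/def2-SVP in the gas phase came out 7.2 kcal/mol too low.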